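What happens to the atoms in this step, and how far does its barrier depend on how it is calculated?

Begin with what sits on the reacting atoms, reading the reaction as drawn: `C[S@@+:6]([CH2:3][CH:7]=[CH2:4])[CH-:1][N+:9](=O)[O-]>>C[S:6][C@H:1]([CH2:4][CH:7]=[CH2:3])[N+:9](=O)[O-]`. As drawn, from left to right, this step is a [2,3]-sigmatropic rearrangement of an allylic sulfonium or ammonium ylide.

Take the reactant atom by atom. S6 is a sulfonium centre with a formal positive charge and three carbon neighbours: a methyl group, the methylene carbon C3 of the allyl chain, and C1. C1 carries a formal negative charge, one hydrogen and the nitro group, attached through N9, so opposite charges stand on the neighbouring atoms S6 and C1. The nitro group has its own pair of charges, positive on N9 and negative on one oxygen, and the molecule as a whole is neutral. The allyl chain runs from C3 to C7, and C7 is doubly bonded to the terminal methylene carbon C4. S6 is drawn with a defined configuration. Its methyl group stays on sulfur on both sides of the reaction.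

Now the changes. C4-C1 forms, joining the terminal carbon of the allyl chain to the negatively charged carbon. C3-S6 breaks, and the chain leaves sulfur at the carbon that held it. C7-C3 rises to a double bond, and C4-C7 drops to a single bond.

What is new in the product is this: C1 is a neutral carbon with a defined configuration, bearing the chain through C4, and S6 is neutral sulfur with two carbon neighbours, while the chain now ends in the methylene carbon C3.

Both barriers are electronic energies in the gas phase, counted from the reactant at its lowest located minimum, on geometries from B3LYP-D3(BJ)/def2-SVP. From B3LYP-D3(BJ)/def2-SVP to B3LYP-D3(BJ)/def2-TZVP this step's barrier goes from 3.4 kcal/mol to 5.6 kcal/mol: by +2.2 kcal/mol. The 31 steps of its class computed alike show +1.7 kcal/mol in the median for that change, eight of ten between -0.1 kcal/mol and +2.3 kcal/mol: this step lies inside that span. In eight of ten or more of these steps the class's median, added to the barrier at B3LYP-D3(BJ)/def2-SVP, gave the barrier at B3LYP-D3(BJ)/def2-TZVP to within 1.8 kcal/mol: on a next step of the class computed alike allow for that much. This step's own sum, 5.1 kcal/mol, misses its barrier at B3LYP-D3(BJ)/def2-TZVP by 0.5 kcal/mol: within the allowance; taken as it is, the barrier at B3LYP-D3(BJ)/def2-SVP misses that at B3LYP-D3(BJ)/def2-TZVP by 2.2 kcal/mol; this step is itself among the 31 steps counted.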